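Notes to self, one step only: `c1ccc([C:4]#[N+:3][S-:2])cc1.C1CC1[C:7]#[CH:6]>>c1ccc(-[c:4]2[n:3][s:2][cH:6][c:7]2C2CC2)cc1`.

The forecaster pictured a linear dipole adding across a triple bond and closing into an aromatic ring. The step drawn here, read from left to right, is a 1,3-dipolar cycloaddition of a nitrile sulfide to an alkyne. Partner A is `[S-:2][N+:3]#[C:4]c1ccccc1`, which bears S2, N3 and C4, and partner B is `[CH:6]#[C:7]C1CC1`, which bears C6 and C7. Reading the drawing: C4 carries the phenyl group, C7 carries the cyclopropyl group, and C6 is the terminal alkyne carbon. C4-C7 forms and S2-C6 forms. The product holds a five-membered ring, with the phenyl group and the cyclopropyl group on neighbouring ring carbons.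

The forecaster reasoned that a high-energy dipole going over to an aromatic ring should make the step strongly exothermic, and that this should keep the barrier down. It reasoned that the phenyl group on C4 should stabilize the dipole by conjugation and should push the barrier up slightly. It expected the cyclopropyl group on C7 to help as a mild donor, since that should raise the occupied orbital of the alkyne. It also expected some cost at C7, which would have to bond to the phenyl-bearing C4. From that balance the forecaster inferred a single figure for the barrier.

On the geometry, the forecaster argued that large, soft sulfur should form a long bond to carbon. It expected the sulfur-carbon contact to stay looser at the saddle point, while the carbon-carbon contact should be tighter. The forecaster inferred one length for each contact from that. The forecaster judged lengths of that kind typical of a roughly midway step, and it concluded that the transition state would be central.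

Now the calculation. What follows is electronic energy at ωB97M-V/def2-TZVP on geometries from B3LYP-D3(BJ)/def2-SVP in the gas phase, with each barrier counted from the complex of the two partners, wherever nothing else is named. The saddle point carries a single imaginary frequency of 386i cm-1. How high is the climb? The calculation gives a barrier of 18.2 kcal/mol at ωB97M-V/def2-TZVP//B3LYP-D3(BJ)/def2-SVP in the gas phase, in electronic energy, above the complex of the two partners. The blind forecast of 13.0 kcal/mol for the barrier in electronic energy above the complex of the two partners at ωB97M-V/def2-TZVP//B3LYP-D3(BJ)/def2-SVP in the gas phase proved 5.2 kcal/mol too low. The step as a whole comes with a -78.7 kcal/mol reaction energy at ωB97M-V/def2-TZVP//B3LYP-D3(BJ)/def2-SVP in the gas phase, in electronic energy, between the minima at the two ends of the path.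

Next the two contacts, one at a time. On the carbon-carbon side, the optimised structure has C4-C7 measuring 2.33 Å at the transition state. The forecast of 2.25 Å for C4-C7 proved 0.08 Å too short, which counts as a hit. The sulfur side of the same structure shows S2-C6 measuring 2.65 Å. The forecast of 2.55 Å for S2-C6 proved 0.10 Å too short, which counts as a hit. For reference, the closed ring has C4-C7 measuring 1.45 Å at the product end of the path and S2-C6 measuring 1.72 Å.

Worth keeping the frontier orbitals here too. Partner A brings the HOMO of partner A at -5.7 eV at B3LYP-D3(BJ)/def2-SVP and the LUMO of partner A at -1.9 eV at B3LYP-D3(BJ)/def2-SVP. Partner B brings the HOMO of partner B at -6.8 eV at B3LYP-D3(BJ)/def2-SVP and the LUMO of partner B at 0.9 eV at B3LYP-D3(BJ)/def2-SVP. The gap from the HOMO of partner A to the LUMO of partner B at B3LYP-D3(BJ)/def2-SVP, 6.6 eV, is larger than the gap from the HOMO of partner B to the LUMO of partner A at B3LYP-D3(BJ)/def2-SVP, 4.9 eV.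

Then the electrons at the saddle point. By bond order is meant the Wiberg bond order in the IAO basis, by charge the IAO charge, at B3LYP-D3(BJ)/def2-SVP. Partner A has given up 0.05 e of charge at the transition state, and partner B has taken up 0.05 e of charge at the transition state. At the sulfur terminus the computed values are S2 with a charge of -0.10 e at the reactant end of the path and S2 with a charge of 0.04 e at the transition state.

What about the bonds themselves? The bond order of C4-C7 at the transition state, 0.23, and that of S2-C6, 0.26, are about the same. The two old multiple bonds stand at a bond order of 2.17 for C4-N3 at the transition state and a bond order of 2.57 for C7-C6. The motion across the saddle point is worth a note as well: of the stretching of the two forming bonds in the imaginary mode, C4-C7 makes up 75%. In the computed path, the path has a single stage, and the structure at its top has a synchronicity of 0.94 at the transition state. At the transition state, S2-C6 and C4-C7 are about equally far along.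

How far have the new bonds got? C4-C7 has covered 19% of the way to its product bond order at the transition state, and S2-C6 has covered 22% of the way to its product bond order. The two forming bonds have made 20% of their change in bond order on average. As for where the saddle point sits along the path, the blind forecast that the transition state would be central does not hold: the transition state is early.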